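Which groups sit on the reacting atoms? In `CC[C:6](C)=[N+:2]=[N-:7]` the carbon C6 carries an ethyl and a methyl group and is joined to N2, which is joined to the terminal N7. In `C[C:3]#[C:5]CO` the alkyne carbon C3 carries a methyl group and C5 a hydroxymethyl group.

What must change to reach `CC[C@:6]1(C)[N:2]=[N:7][C:3](C)=[C:5]1CO`? C6-C5 forms and N7-C3 forms, so a five-membered ring closes. C5-C3 drops to a double bond. C6-N2 drops to a single bond. C6 ends as a ring carbon with four carbon or nitrogen neighbours.

How high would the climb be, judged from the structures alone? The forecaster reasoned that the alkyne, with only a methyl and a hydroxymethyl group, would offer the diazo carbon no strong polarity match. It reasoned that the two alkyl groups on C6 should add to the cost next to the hydroxymethyl-bearing carbon. The forecaster expected that bending the two linear units toward a ring would have to be paid for as well.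

And the reaction energy? The forecaster expected a strongly negative value, since it reasoned that two sigma bonds would form while no bond is broken outright.

Before any energy, the convention: the level is ωB97M-V/def2-TZVP//B3LYP-D3(BJ)/def2-SVP in the gas phase and the energies are given in electronic energy, unless something else is named; a barrier is counted from the separated molecules.

For the saddle point, whose reacting atoms form a ring of five atoms, the calculation finds a barrier of 12.4 kcal/mol in electronic energy above the separated molecules at ωB97M-V/def2-TZVP//B3LYP-D3(BJ)/def2-SVP in the gas phase. The blind forecast of 18.0 kcal/mol for the barrier in electronic energy above the separated molecules at ωB97M-V/def2-TZVP//B3LYP-D3(BJ)/def2-SVP in the gas phase was 5.6 kcal/mol too high.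

Across the whole step the product side comes with a -61.2 kcal/mol reaction energy in electronic energy between the separate, relaxed molecules of the two sides at ωB97M-V/def2-TZVP//B3LYP-D3(BJ)/def2-SVP in the gas phase. On this quantity, the blind forecast of -46.0 kcal/mol for the reaction energy in electronic energy between the separate, relaxed molecules of the two sides at ωB97M-V/def2-TZVP//B3LYP-D3(BJ)/def2-SVP in the gas phase was 15.2 kcal/mol too high.

What do other levels make of the same geometries? Set side by side, with the saddle point and the minima on both sides kept as optimised at B3LYP-D3(BJ)/def2-SVP, the barrier in electronic energy above the separated molecules in the gas phase comes to 9.5 kcal/mol at B3LYP-D3(BJ)/def2-SVP, 8.1 kcal/mol at B3LYP-D3(BJ)/6-31G(d), 12.4 kcal/mol at ωB97X-D/def2-SVP, 14.6 kcal/mol at ωB97X-D/def2-TZVP and 12.4 kcal/mol at ωB97M-V/def2-TZVP. Against the geometry's own level, going from B3LYP-D3(BJ)/def2-SVP to B3LYP-D3(BJ)/6-31G(d)//B3LYP-D3(BJ)/def2-SVP, in electronic energy in the gas phase, lowers the barrier, counted from the separated molecules, by 1.4 kcal/mol. With another functional, going from B3LYP-D3(BJ)/def2-SVP to ωB97X-D/def2-SVP//B3LYP-D3(BJ)/def2-SVP, in electronic energy in the gas phase, raises the barrier, counted from the separated molecules, by 2.9 kcal/mol. Then, going from B3LYP-D3(BJ)/def2-SVP to ωB97X-D/def2-TZVP//B3LYP-D3(BJ)/def2-SVP, in electronic energy in the gas phase, raises the barrier, counted from the separated molecules, by 5.1 kcal/mol.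

What does a continuum around the molecules do? For toluene, going from the gas phase to a conductor-like polarizable continuum model of toluene at B3LYP-D3(BJ)/def2-SVP, in electronic energy, moves the barrier, counted from the separated molecules, by 0.8 kcal/mol, which counts as about the same, and going from the gas phase to the SMD (solvation model based on density) continuum model of toluene at B3LYP-D3(BJ)/def2-SVP, in electronic energy, raises the barrier, counted from the separated molecules, by 1.6 kcal/mol. For acetonitrile, going from the gas phase to a conductor-like polarizable continuum model of acetonitrile at B3LYP-D3(BJ)/def2-SVP, in electronic energy, raises the barrier, counted from the separated molecules, by 1.4 kcal/mol, and going from the gas phase to the SMD (solvation model based on density) continuum model of acetonitrile at B3LYP-D3(BJ)/def2-SVP, in electronic energy, raises the barrier, counted from the separated molecules, by 1.7 kcal/mol.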